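In `C[Si](C)(C)C/[CH:4]=[CH:5]/[C:8](C)=[N+:7]=[N-:9]>>C[Si](C)(C)C[C@H:4]1[CH:5]=[C:8](C)[N:7]=[N:9]1` the one bond that has to be made is C4-N9, and none has to be broken outright. The step drawn here, read from left to right, is a 1,5-electrocyclisation of a vinyldiazo compound to a 3H-pyrazole. The reactant is an open chain with a diazo unit at one end: N7 carries the formal positive charge and the terminal N9 the formal negative charge. C8 is doubly bonded to N7, bears a methyl group and is singly bonded to C5. C5 is doubly bonded to C4, each of these two carbons bears one hydrogen, and the chain substituents stand trans across that double bond. The remaining substituent on C4 is a methylene group carrying a trimethylsilyl group. The new bond joins this carbon C4 to the terminal nitrogen N9. C4-C5 drops to a single bond. C5-C8 rises to a double bond. C8-N7 drops to a single bond. The product is a neutral five-membered ring of three carbons and two nitrogens. In it, C4 is a saturated ring carbon and a stereocentre, drawn with one configuration. The level is B3LYP-D3(BJ)/def2-SVP throughout, and the kind of energy is electronic; nothing was optimised in a solvent model: the gas-phase geometries are kept, and the energy in such a model is computed on them as they are; each barrier stands above the reactant at its lowest located minimum. In a conductor-like polarizable continuum model of acetonitrile this step's barrier is 22.9 kcal/mol; in the SMD (solvation model based on density) continuum model of acetonitrile it is 22.3 kcal/mol: the change of model shifts the barrier by -0.6 kcal/mol. In the class as counted, 99 steps, the shifts centre on a median of -0.6 kcal/mol, with eight of ten inside -0.7 kcal/mol to -0.3 kcal/mol; this step is not one of the counted; it lies within that span. With a further step of the class in view, to get the barrier in the SMD model of acetonitrile, take 0.6 kcal/mol off the one in the conductor-like model of acetonitrile; the margin that goes with the estimate is 0.3 kcal/mol, the span's greatest distance from the median; such a margin leaves each model's own error aside. Put to this step, the rule gives 22.9 kcal/mol less 0.6 kcal/mol, or 22.3 kcal/mol: to the tenth the barrier computed in the SMD model of acetonitrile; the barrier in the conductor-like model of acetonitrile, left as it is, lies 0.6 kcal/mol from the value computed in the SMD model of acetonitrile.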